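`C[c:9]1[n:4][n:1](-c2cccc([N+](=O)[O-])c2)[c:3](=O)[o:2]1`

What becomes of C9-O2, N1-C3, C9-N4 and C3-O2 in `C[c:9]1[n:4][n:1](-c2cccc([N+](=O)[O-])c2)[c:3](=O)[o:2]1>>C[C:9]#[N+:4][N-:1]c1cccc([N+](=O)[O-])c1.O=[C:3]=[O:2]`, and how high is the barrier of this step?

As drawn, from left to right, this step is a loss of carbon dioxide from a 1,3,4-oxadiazol-2(3H)-one to a nitrile imine.

Two bonds have to break, C9-O2 and N1-C3, and no bond forms between atoms that are apart in the reactant. The two other bonds, C9-N4 and C3-O2, link atoms that stay joined, and each of them changes its order. The reactant is one molecule built on a five-membered ring, whose atoms run C9, N4, N1, C3, O2 and back to C9. C9 carries a methyl group and is drawn with a double bond to N4 inside the ring. N4 bears no substituent. N1 bears a phenyl ring, and that phenyl ring carries a nitro group meta to N1. C3 carries a carbonyl oxygen outside the ring and is joined to N1 on one side and to O2 on the other. O2 bears no substituent and bridges C3 and C9. The ring atoms carry no formal charge; the nitro group holds the one pair of formal charges in the molecule.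

The two breaking bonds do not touch each other in the ring, so their loss cuts it into two fragments: a chain of C9, N4 and N1, with the nitrogen-nitrogen bond intact, and a unit of C3 and O2. In the chain, C9-N4 is a triple bond, N4 bears a formal positive charge, and N1 bears a formal negative charge beside its aryl group. In the other fragment, C3-O2 rises to a double bond, and C3 now stands between two doubly bound oxygen atoms, as carbon dioxide.

Both barriers count from the reactant at its lowest located minimum, at B3LYP-D3(BJ)/def2-SVP, with geometries and harmonic frequencies of that level, as an ideal gas at 298.15 K and 1 atm; in this class one molecule passes through the saddle point.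

The Gibbs free energy of activation is the electronic barrier plus the changes in zero-point energy and thermal enthalpy, plus the entropy term, which is minus the temperature times the change in entropy.

In electronic energy 53.0 kcal/mol, in free energy 47.3 kcal/mol: this reaction's correction comes to -5.7 kcal/mol.

One molecule keeps its translation and nearly all its rotation: the entropy term alone comes to -3.0 kcal/mol.

83 reactions of the class are counted: their median correction is -5.0 kcal/mol, and four of five run from -5.7 kcal/mol to -4.2 kcal/mol; here it lies at the lower end of that range.

Taking 5.0 kcal/mol off the electronic barrier of each of these reactions gave the one in free energy to within 0.8 kcal/mol in at least four cases in five: the margin to keep.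

Here: 53.0 kcal/mol less 5.0 kcal/mol leaves 48.0 kcal/mol, against 47.3 kcal/mol computed: 0.7 kcal/mol apart, inside the margin.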